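`C[C:8]1(C)[N:3]=[N:7][C:2]2(CCCCC2)[S:5]1`

Two methyl groups sit on C8 of the reactant `C[C:8]1(C)[N:3]=[N:7][C:2]2(CCCCC2)[S:5]1`, and C2 is a spiro carbon, shared between the five-membered ring and a cyclohexane ring. The step as drawn is `C[C:8]1(C)[N:3]=[N:7][C:2]2(CCCCC2)[S:5]1>>C[C:8](C)=[S+:5][C-:2]1CCCCC1.[N:3]#[N:7]`. As drawn, from left to right, this step is a loss of dinitrogen from a 2,5-dihydro-1,3,4-thiadiazole to a reactive thiocarbonyl ylide, which goes on to a thiirane in the Barton-Kellogg olefination. The five-membered ring runs C8, N3, N7, C2, S5: N3 and N7 are joined by a double bond, and S5 links the two carbons that carry the nitrogens. C8 and C2 each bear one nitrogen, the sulfur and two further carbons, with no hydrogen on either. C8-N3 breaks and N7-C2 breaks, which opens the ring and releases N3 and N7 as `N#N`, where the two atoms share a triple bond. In the other product, `C[C:8](C)=[S+:5][C-:2]1CCCCC1`, C8-S5 rises to a double bond, S5 bears a formal positive charge, and C2 bears a formal negative charge and three bonds: one to S5 and one to each of its two ring neighbours. On geometries from B3LYP-D3(BJ)/def2-SVP throughout: electronic energies in the gas phase, with barriers from the reactant at its lowest located minimum. This step's barrier reads 36.7 kcal/mol at B3LYP/def2-SVP and 36.3 kcal/mol at B3LYP-D3(BJ)/def2-SVP, a move by -0.4 kcal/mol. The moves of 36 steps computed alike in its class have the median -0.9 kcal/mol; eight of ten of those steps lie between -2.2 kcal/mol and -0.3 kcal/mol: this step lies inside that span. The allowance is larger than the size of the class's median move, -0.9 kcal/mol, and carries more weight; what carries over to a next step computed alike is the barrier at B3LYP/def2-SVP plus the class's median, with an allowance of 1.3 kcal/mol, as an estimate of the barrier at B3LYP-D3(BJ)/def2-SVP: eight of ten or more of the steps counted came within the allowance. The bare distance between this step's two barriers is 0.4 kcal/mol; the sum with the median, 35.8 kcal/mol, is 0.5 kcal/mol off, within the allowance; here the barrier at B3LYP/def2-SVP taken as it is lies nearer than the sum. The 36 steps counted include this step.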